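Which bonds have to be made and which have to be broken? Start with the step as drawn, and keep your eye on the labels: `C[C:1]1=[C:5](Cl)[CH2:3][N:7]=[N:8][CH2:6]1>>C[C:1]([C:5](Cl)=[CH2:3])=[CH2:6].[N:7]#[N:8]`. Two bonds have to break, C3-N7 and C6-N8. C3-C5 rises to a double bond, and so does C1-C6. N8-N7 rises to a triple bond, and C5-C1 drops to a single bond. The ring in the reactant has six atoms, and it comes apart into two molecules.

As drawn, from left to right, this step is a retro-Diels-Alder loss of dinitrogen from a 3,6-dihydropyridazine to a diene.

So what is open? How high is the saddle point between these two ends? Is that height one number, or does it depend on the kind of energy you take? And where do you start the count?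

Barriers are counted from the reactant at its lowest located minimum; unless something else is named they are given in electronic energy, in the gas phase, at ωB97M-V/def2-TZVP//B3LYP-D3(BJ)/def2-SVP. On that footing the calculation gives a barrier in electronic energy above the reactant at its lowest located minimum at ωB97M-V/def2-TZVP//B3LYP-D3(BJ)/def2-SVP in the gas phase that comes to 14.1 kcal/mol. That bare electronic figure is your reference for everything that comes next.

Now move to the next kind of energy in line. Zero-point energy is the vibrational energy that a molecule keeps even in its lowest vibrational state. With that term included, the saddle point stands at a barrier in electronic energy with zero-point energy above the reactant at its lowest located minimum at ωB97M-V/def2-TZVP//B3LYP-D3(BJ)/def2-SVP in the gas phase that comes to 12.3 kcal/mol. How large is the correction by itself? In the calculation, going from electronic energy to electronic energy with zero-point energy at B3LYP-D3(BJ)/def2-SVP in the gas phase lowers the barrier, counted from the reactant at its lowest located minimum, by 1.9 kcal/mol.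

Next on the way is enthalpy. Here you find a barrier in enthalpy above the reactant at its lowest located minimum at ωB97M-V/def2-TZVP//B3LYP-D3(BJ)/def2-SVP in the gas phase that comes to 12.4 kcal/mol.

Then comes free energy, taken in its plain harmonic form. For this step the calculation has a barrier in free energy (harmonic, 1 atm) above the reactant at its lowest located minimum at ωB97M-V/def2-TZVP//B3LYP-D3(BJ)/def2-SVP in the gas phase that comes to 12.4 kcal/mol. As a shift, going from electronic energy to free energy (harmonic, 1 atm) at B3LYP-D3(BJ)/def2-SVP in the gas phase lowers the barrier, counted from the reactant at its lowest located minimum, by 1.8 kcal/mol.

Two choices remain inside free energy: how the low modes are treated, and which standard state you take. Take the low modes to begin with. With their treatment changed, you have a barrier in free energy (low modes after Grimme, 1 atm) above the reactant at its lowest located minimum at ωB97M-V/def2-TZVP//B3LYP-D3(BJ)/def2-SVP in the gas phase that comes to 12.3 kcal/mol. Now the standard state, with the harmonic treatment again. The result here is a barrier in free energy (harmonic, 1 M) above the reactant at its lowest located minimum at ωB97M-V/def2-TZVP//B3LYP-D3(BJ)/def2-SVP in the gas phase that comes to 12.4 kcal/mol. And both choices at once? That last variant gives a barrier in free energy (low modes after Grimme, 1 M) above the reactant at its lowest located minimum at ωB97M-V/def2-TZVP//B3LYP-D3(BJ)/def2-SVP in the gas phase that comes to 12.3 kcal/mol.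

From where, then, is all of this counted? One molecule goes in here, so there is no pair of partners to separate. So far the zero has been the one named at the start. The path also has a minimum at its reactant end, and that is a starting point of its own. Taken from there, the calculation shows a barrier in electronic energy above the minimum at the reactant end of the path at ωB97M-V/def2-TZVP//B3LYP-D3(BJ)/def2-SVP in the gas phase that comes to 14.1 kcal/mol.

Where does the step lead? It ends at the diene `C=C(C)C(=C)Cl` and dinitrogen, `N#N`. The calculation closes the path with a reaction energy in electronic energy between the minima at the two ends of the path at ωB97M-V/def2-TZVP//B3LYP-D3(BJ)/def2-SVP in the gas phase that comes to -35.6 kcal/mol. A second figure for these two ends is a reaction energy in electronic energy between the minima at the two ends of the path at B3LYP-D3(BJ)/def2-SVP in the gas phase that comes to -30.4 kcal/mol.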